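`c1csc([C:2]#[N+:6][O-:1])c1.CS[C:5]#[C:8]C`

The ring I have to watch has five atoms: C2, N6, O1, C8 and C5. I write the step down before I think about anything else. Here it is as drawn: `c1csc([C:2]#[N+:6][O-:1])c1.CS[C:5]#[C:8]C>>CS[c:5]1[c:2](-c2cccs2)[n:6][o:1][c:8]1C`.

As drawn, from left to right, this step is a 1,3-dipolar cycloaddition of a nitrile oxide to an alkyne.

I take the left side apart. The nitrile oxide is `[O-:1][N+:6]#[C:2]c1cccs1`. C2 carries a thiophene ring and is joined to N6 by a triple bond. N6 is joined to O1. N6 carries a formal positive charge, O1 a formal negative one. The alkyne is `C[C:8]#[C:5]SC`. C5 and C8 are joined by a triple bond. C5 carries a methylthio group, C8 a methyl group.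

Now the right side. I read a closed ring there. C2 is bonded to C5, and O1 is bonded to C8. So two bonds form: C2-C5 and O1-C8. I check the count around the ring: C2 to N6, N6 to O1, O1 to C8, C8 to C5, C5 back to C2. That makes five atoms. The thiophene ring stays on C2, the methylthio group on C5, the methyl group on C8. All three stand outside the five. C2-N6 and C5-C8, both triple on the left, are ring bonds on the right. N6-O1 is a ring bond too.

The structures are settled. I fix my terms and move on to the path. The setting, unless another is named: electronic energy, B3LYP-D3(BJ)/def2-SVP, the gas phase, with a barrier measured from the complex of the two partners. By bond order is meant the Wiberg bond order in the IAO basis, by charge the IAO charge.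

I turn to C2 and C5, and to O1 and C8. At 1% of the stretch of the path in which the bonds change, the electronic energy at B3LYP-D3(BJ)/def2-SVP in the gas phase is 14.1 kcal/mol above the complex of the two partners, with C2-C5 at 2.56 Å (bond order 0.06), O1-C8 at 2.50 Å (0.06).

Where does the transition state lie? The transition state is reached at 24% of the stretch of the path in which the bonds change.

How high is it? The calculation gives an 18.3 kcal/mol barrier in electronic energy above the complex of the two partners at B3LYP-D3(BJ)/def2-SVP in the gas phase, and beside it stands a 19.3 kcal/mol barrier in electronic energy above the complex of the two partners at ωB97M-V/def2-TZVP//B3LYP-D3(BJ)/def2-SVP in the gas phase.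

How far have the two forming bonds come there? Early or late is judged here by the bond orders: on average the two forming bonds have come 19% of their way at the transition state (early under 40%, late over 60%), which makes it early; the place on the way, in per cent of the stretch, is a second measure.

The path has a single stage.

Next I return to C2 and C5, and to O1 and C8. At 74% of the stretch of the path in which the bonds change, the electronic energy at B3LYP-D3(BJ)/def2-SVP in the gas phase is 21.6 kcal/mol below the complex of the two partners, with C2-C5 at 1.65 Å (bond order 0.95), O1-C8 at 1.76 Å (0.77).

The path goes on beyond the point at 74% of that stretch: the energy there is still 51.3 kcal/mol above the minimum at the product end of the path. In the calculation the step has a reaction energy of -72.9 kcal/mol in electronic energy between the minima at the two ends of the path at B3LYP-D3(BJ)/def2-SVP in the gas phase.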